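`CC[C:1]#[C:2][CH2:6][B:9]1OCCO1.[CH2:4]=[O:3]`

Six atoms make up the ring in which the bonds change at the transition state: going round, C1, C2, C6, B9, O3, C4, and then C1 again. The step as drawn: `CC[C:1]#[C:2][CH2:6][B:9]1OCCO1.[CH2:4]=[O:3]>>CC[C:1](=[C:2]=[CH2:6])[CH2:4][O:3][B:9]1OCCO1`.

As drawn, from left to right, this step is a propargylboration of an aldehyde, in which the far end of the triple bond takes the carbonyl carbon over a ring of six.

Partner A is `CC[C:1]#[C:2][CH2:6][B:9]1OCCO1`, which bears C1, C2, C6 and B9, and partner B is `[CH2:4]=[O:3]`, which bears O3 and C4.

What can I read off the drawing? C1-C4 forms, B9-O3 forms and C6-B9 breaks, so that makes two new bonds and one lost. O3-C4 drops to a single bond and C2-C6 rises to a double bond, while C1-C2, drawn triple on the left, is drawn double on the right. An ethyl group sits on C1. C6 is a methylene between C2 and B9, and C4 carries only hydrogens. Boron also has two oxygens, both part of a five-membered ring, and that ring comes through the step unchanged as drawn.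

Open questions. Which of the two new bonds has come further at the saddle point? Does C6-B9 give way at the pace of the new bonds? Which partner gives electrons, and what does it cost to bend each one into shape?

Conventions for everything below: bond orders are Wiberg bond orders in the IAO basis and charges are IAO charges, at B3LYP-D3(BJ)/def2-SVP. The optimised saddle point has lengths of 2.25 Å for C1-C4 and 1.57 Å for B9-O3 and 1.71 Å for C6-B9 at the transition state. In the finished product there is a C1-C4 distance of 1.52 Å at the product end of the path, with a B9-O3 distance of 1.35 Å. The breaking bond has a C6-B9 distance of 1.58 Å at the reactant end of the path.

Now the new bonds. At the transition state, C1-C4 is less advanced than B9-O3. In numbers, C1-C4 has made 26% of its change in bond order at the transition state, and B9-O3 has made 58% of its change in bond order. For the bond that breaks, C6-B9 has made 25% of its change in bond order, and C1-C4 and C6-B9 are about equally far along at the transition state. Placing the saddle point on the path: on average the three forming and breaking bonds stand at 36% of their change in bond order at the transition state, and the transition state is early.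

On the electrons, partner B has given up 0.09 e of charge at the transition state, and partner A has taken up 0.09 e of charge at the transition state.

Next, the energies. What follows is free energy (harmonic, 1 atm) at ωB97X-D/def2-SVP on geometries from B3LYP-D3(BJ)/def2-SVP in the gas phase, with each barrier counted from the complex of the two partners, wherever nothing else is named. For the cost of bending, in the calculation the electronic distortion energy of partner B at B3LYP-D3(BJ)/def2-SVP in the gas phase, 7.0 kcal/mol, is smaller than that of partner A, 33.4 kcal/mol. Set against that cost is an electronic interaction energy of -42.6 kcal/mol between the two distorted partners at the transition state at B3LYP-D3(BJ)/def2-SVP in the gas phase.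

How high is the step? The calculation gives a 15.1 kcal/mol barrier at ωB97X-D/def2-SVP//B3LYP-D3(BJ)/def2-SVP in the gas phase, in free energy (harmonic, 1 atm), above the complex of the two partners.

And where does the step end? Computed for the whole step, there is a -33.8 kcal/mol reaction energy at ωB97X-D/def2-SVP//B3LYP-D3(BJ)/def2-SVP in the gas phase, in free energy (harmonic, 1 atm), between the minima at the two ends of the path.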